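Student: Which bonds change in `CC/[C:3]([CH:7]=[CH2:4])=[CH:5]/[CH:2]=[C:9]=O>>CC[C:3]1=[CH:7][CH2:4][C:9](=O)[CH:2]=[CH:5]1`, and how high is the barrier for this step?

Tutor: The bond to be made is C9-C4, and the bonds to be given up as double bonds are C9-C2, C5-C3 and C7-C4. The step drawn here, read from left to right, is a six-electron ring closure of a dienylketene to a cyclohexa-2,4-dienone.

Let us walk along the reactant as drawn. It holds an open chain of six carbons, running C4, C7, C3, C5, C2, C9. C4 is a methylene end, double-bonded to C7, and C7 bears one hydrogen and is joined to C3. C3 carries the ethyl group, the one substituent on the chain, and is double-bonded to C5. C5 bears one hydrogen and is joined to C2, which also bears one hydrogen. C2 is double-bonded to C9, the ketene carbon, and C9 holds a double bond to the oxygen. The double bond C5-C3 is drawn with C7 and C2 on the same side, and the two ends of the chain, C4 and C9, are the atoms that join.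

Now the changes, bond by bond. C9-C4 forms. C7-C4 drops to a single bond, and C3-C7 rises to a double bond. C5-C3 drops to a single bond, and C2-C5 rises to a double bond. C9-C2 drops to a single bond. Each of the three bonds given up stays as a single bond, so no two atoms come apart.

The new bond closes a six-membered carbon ring. In it, C9 is a ketone carbon, C4 is a ring methylene, and C3 bears the ethyl group on the new double bond to C7.

On geometries from B3LYP-D3(BJ)/def2-SVP throughout: electronic energies in the gas phase, with barriers from the reactant at its lowest located minimum. Between M06-2X/def2-TZVP and ωB97M-V/def2-TZVP this step's barrier moves by -0.9 kcal/mol: from 14.4 kcal/mol to 13.5 kcal/mol. The class's own record, 63 steps computed alike: a median move of -0.7 kcal/mol, eight of ten from -1.1 kcal/mol to -0.5 kcal/mol: this step lies inside that span. The barrier at M06-2X/def2-TZVP with the class's median added came within 0.4 kcal/mol of the barrier at ωB97M-V/def2-TZVP in eight of ten or more of these steps: allow for as much on a next step of the class. For this step too the sum came within the allowance: 13.7 kcal/mol, 0.2 kcal/mol from its barrier at ωB97M-V/def2-TZVP.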